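Take the step `C[C@H]1C[O:5][C@@H:6](C)[CH2:9]1>>CC(C[O+:5]=[C-:6]C)[CH3:9]`. Look at C6 on the left: it carries a methyl group and H6, and its neighbours in the ring are O5 and C9. And C9? It is a methylene carbon, bonded on its other side to the ring carbon that bears the second methyl group. A carbon-hydrogen bond forms, a carbon-carbon bond breaks, a carbon-hydrogen bond breaks and a carbon-oxygen single bond becomes a double bond: this step and the other members of its class, steps that start from one molecule, taken from two public data sets and computed anew, share this pattern of bonds. Membership goes by the changing bonds and by which of them share an atom, not by what else the molecule bears; the largest member has 10 non-hydrogen atoms.

What is the reactant, then? You have a saturated five-membered ring of four carbons and O5, with two methyl groups on it. What happens at the reacting atoms? C6-H6 breaks and C9-H6 forms. C6-C9 breaks in the same step, and that opens the ring. O5-C6 rises to a double bond. What do you find in the product? It is an open chain: C9 has become a methyl group on the branching carbon, and the methylene group on that same carbon links it to O5. C6 bears its methyl group and O5, and nothing else, and the drawing places a positive charge on O5 and a negative charge on C6. At the saddle point, three of the four named atoms form a ring, and the fourth lies outside it.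

The two barriers told here count from the minimum at the reactant end of the path; in this class one molecule passes through the saddle point; all at B3LYP-D3(BJ)/def2-SVP in the gas phase, the geometries and harmonic frequencies too. The zero-point energy is the vibrational energy left at absolute zero; the saddle point's share less the starting point's is added to the electronic barrier. For this step the calculation gives 86.0 kcal/mol in electronic energy and 81.5 kcal/mol with zero-point energy: its correction is -4.5 kcal/mol. 199 steps counted for the class: a median correction of -4.3 kcal/mol, four in five between -5.3 kcal/mol and -3.2 kcal/mol; this step's correction lies inside that range. A margin of 1.1 kcal/mol around the electronic barrier less 4.3 kcal/mol took in at least four in five of these steps: keep it for a further step. Checked on this step itself: 81.7 kcal/mol from the rule, 81.5 kcal/mol from the calculation, a distance of 0.2 kcal/mol, inside the margin.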